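`CC[C:8](C)=[C:6]=O.C[C:3]1=[CH:2]C1`

The bonds to be made are C8-C3 and C6-C2, and the bonds that lose order are C8-C6 and C2-C3, in the reaction `CC[C:8](C)=[C:6]=O.C[C:3]1=[CH:2]C1>>CC[C@:8]1(C)[C:6](=O)[C@H:2]2C[C@@:3]12C`. The step drawn here, read from left to right, is a [2+2] cycloaddition of a ketene with an alkene to a cyclobutanone. The ketene is `CC[C:8](C)=[C:6]=O`. Its C6 carries the oxygen through a double bond and is doubly bonded on its other side to C8, and C8 bears one ethyl group and one methyl group. The alkene is `C[C:3]1=[CH:2]C1`, a three-membered carbon ring with its double bond, C2-C3, inside the ring. C3 bears a methyl group, C2 bears one hydrogen, and the third ring atom is an unlabelled methylene carbon joined to both of them. Two new bonds link the partners. C8-C3 forms between the ethyl- and methyl-bearing ketene carbon and the methyl-bearing ring carbon, and C6-C2 forms between the oxygen-bearing ketene carbon and the ring carbon with the hydrogen. C8-C6 drops to a single bond, and C2-C3 drops to a single bond. The carbon-oxygen double bond at C6 is present on both sides of the equation. The product, `CC[C@:8]1(C)[C:6](=O)[C@H:2]2C[C@:3]21C`, has a new four-membered ring of C8, C6, C2 and C3, a ketone at C6, and the three-membered ring still in place, sharing C2-C3 with the new ring. C8 now bears four carbon substituents, and C8, C2 and C3 are drawn as stereocentres.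

Counted from the separated molecules: electronic energies, gas phase, geometries from B3LYP-D3(BJ)/def2-SVP throughout. +2.4 kcal/mol: by so much this step's barrier moves from B3LYP-D3(BJ)/def2-SVP, 19.1 kcal/mol, to B3LYP-D3(BJ)/def2-TZVP, 21.5 kcal/mol. Of its class 86 steps are computed alike: for them that move has a median of +2.9 kcal/mol, and eight of ten lie between +2.0 kcal/mol and +4.0 kcal/mol: this step lies inside that span. Add the class's median to a barrier at B3LYP-D3(BJ)/def2-SVP: in eight of ten or more of these steps the sum lay within 1.1 kcal/mol of the barrier at B3LYP-D3(BJ)/def2-TZVP; on a next step of the class allow for as much. Tried on this step: 22.0 kcal/mol expected, 21.5 kcal/mol found at B3LYP-D3(BJ)/def2-TZVP: off by 0.5 kcal/mol, inside the allowance.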